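The bonds to make and to break are read from the drawing: `COC(=O)[N-:2][N+:6](C)=[CH2:3].C[Se][CH:1]=[CH2:7]>>COC(=O)[N:2]1[N:6](C)[CH2:3][C@@H:1]([Se]C)[CH2:7]1`. The step drawn here, read from left to right, is a 1,3-dipolar cycloaddition of an azomethine imine to an alkene.

The left side holds two molecules. The azomethine imine `[CH2:3]=[N+:6](C)[N-:2]C(=O)OC` has a methyl group and a formal positive charge on N6, which is double-bonded to the methylene carbon C3 and singly bonded to N2; N2 carries a formal negative charge and a methoxycarbonyl group. The alkene `[CH2:7]=[CH:1][Se]C` has a methylseleno group and one hydrogen on C1, which is double-bonded to the methylene carbon C7. The right side holds one molecule, `COC(=O)[N:2]1[CH2:7][C@H:1]([Se]C)[CH2:3][N:6]1C`, a neutral, saturated five-membered ring with two neighbouring nitrogen atoms. On this side C3-C1 forms and N2-C7 forms. C3-N6 drops to a single bond, and C1-C7 drops to a single bond. N2 now has three bonds, to N6, to C7 and to the carbonyl carbon of the methoxycarbonyl group. N6 has three bonds as well, to N2, to C3 and to its methyl group, and neither nitrogen carries a formal charge. C1 stands in the ring between C3 and C7, bears the methylseleno group and one hydrogen, and is drawn with a defined configuration.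

Each reaction energy is taken between the separate, relaxed molecules of the two sides; electronic energies in the gas phase are used throughout; only the level of the energy changes: the geometries are those of B3LYP-D3(BJ)/def2-SVP. For this step the calculation gives a reaction energy of -48.3 kcal/mol at B3LYP-D3(BJ)/def2-SVP and of -40.3 kcal/mol at B3LYP-D3(BJ)/def2-TZVP: the reaction energy shifts by +8.0 kcal/mol. For this class (238 counted steps), shifts run from +8.0 kcal/mol to +10.1 kcal/mol in eight cases of ten, with a median of +8.8 kcal/mol; among those counted, this step lies at the lower end of that span. For a further step in this class, add 8.8 kcal/mol to its reaction energy at B3LYP-D3(BJ)/def2-SVP to estimate the one at B3LYP-D3(BJ)/def2-TZVP, give or take 1.3 kcal/mol (how far the span above reaches from its median); it is the shift's spread that the margin measures: how near either level comes to the true value is another matter. On this step: -48.3 kcal/mol plus 8.8 kcal/mol gives -39.5 kcal/mol; the calculation at B3LYP-D3(BJ)/def2-TZVP has -40.3 kcal/mol; the difference, 0.8 kcal/mol, is inside the margin.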